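In `C1CC[CH:8]([CH2:2][O:9][CH:6]=[O:7])C1>>[OH:7][CH:6]=[O:9].C1CC[C:8](=[CH2:2])C1`, H8-O7 has to be made, and H8-C8 and C2-O9 have to be broken. As drawn, from left to right, this step is an ester pyrolysis (syn elimination of an acid from a carboxylic or carbonic ester).

What stands on the left? A single molecule, a formate ester. C8 is a member of a five-membered carbocycle and carries H8 and the methylene carbon C2. C2 is joined to O9, O9 to the formyl carbon C6, and C6 carries its own hydrogen and the carbonyl oxygen O7.

What stands on the right? Two molecules. One is formic acid: H8 passes from C8 to O7, C6-O7 drops to a single bond, and O9-C6 rises to a double bond. The other is methylenecyclopentane, in which C8-C2 rises to a double bond, outside the five-membered ring.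

Which atoms take part? At the transition state, H8, C8, C2, O9, C6 and O7 form a ring of six atoms.

The comparison is of electronic energies in the gas phase; both levels are run on one set of geometries, from B3LYP-D3(BJ)/def2-SVP; a reaction energy is the difference between the separate, relaxed molecules of the two sides. This step's reaction energy is 17.8 kcal/mol at B3LYP-D3(BJ)/def2-SVP and 12.9 kcal/mol at B3LYP-D3(BJ)/def2-TZVP; that is a shift of -4.9 kcal/mol. For this class (220 counted steps), the median shift is -5.3 kcal/mol, with eight of ten between -6.3 kcal/mol and -4.7 kcal/mol; this step, one of those counted, lies inside that span. Given a further step of the class, its reaction energy at B3LYP-D3(BJ)/def2-SVP less 5.3 kcal/mol stands for the one at B3LYP-D3(BJ)/def2-TZVP, usually to within 1.0 kcal/mol, as far as that span reaches from the median; the margin is on the shift between the two levels alone, not on how accurate either level is. This step by the rule: 17.8 kcal/mol less 5.3 kcal/mol comes to 12.5 kcal/mol, where B3LYP-D3(BJ)/def2-TZVP gives 12.9 kcal/mol, 0.4 kcal/mol away, inside the margin.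

How often such an estimate holds was counted on some computed cases of the class; for further cases it may hold less often.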